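A: The problem as set: for the ring opening `[H]/N=[C:3]1/CCC[CH2:6][O:8]1>>[H]/N=[CH:3]/CCC[CH:6]=[O:8]`, how high is the barrier above the reactant, and where does the transition state stand between the two sides?

Bond orders (Wiberg, IAO basis) and IAO charges are ours, at B3LYP-D3(BJ)/def2-SVP on the geometries of the data set of Grambow, Pattanaik and Green, as is any energy named at that level. The saddle point and the energies at ωB97X-D3/def2-TZVP are that set's own: electronic energies in the gas phase, each side as the set optimised it. The set checked that the motion of the imaginary mode fits the bonds that change, and it reports no path followed down from the saddle point.

B: Which bonds change?

A: Read the drawn structures. In the reactant C3 and C6 both sit on the ring oxygen O8, and H6 sits on C6. In the product the former H6 is on C3. C3-H6 forms, C6-H6 breaks, C3-O8 breaks, and C6-O8 rises to a double bond. The reacting atoms C3, O8, C6 and H6 make a ring of four atoms.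

B: What would one say with the structures alone?

A: The forecaster reasoned that a hydrogen shift over a one-atom bridge is orbital-unfavourable and that the angle at the hydrogen would be acute. It reasoned that the carbon-oxygen bond should be stretched a good deal before the oxygen could become a carbonyl oxygen. The forecaster concluded that the barrier should lie above those of ordinary pericyclic steps. It expected both partial bonds to hydrogen to be stretched, and it expected the forming one to be the shorter because the forecaster judged trigonal C3 ready to receive the hydrogen.

B: And the height?

A: The calculation gives a barrier of 85.8 kcal/mol above the reactant. On the barrier: the blind forecast of 61.0 kcal/mol for the barrier came out 24.8 kcal/mol too low.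

B: The two sides?

A: The calculation gives a 15.9 kcal/mol reaction energy. For the way back it gives a 69.8 kcal/mol reverse barrier above the product.

B: Where is the hydrogen at the saddle point?

A: The geometry shows this: C3-H6 at the transition state, 1.41 Å, is longer than C6-H6, 1.29 Å. So the forecaster's guess that the forming bond would be the shorter did not hold. On the forming bond: the blind forecast of 1.38 Å for C3-H6 at the transition state came out 0.03 Å too short, which counts as a hit. On the breaking bond: the forecast of 1.44 Å for C6-H6 came out 0.15 Å too long, which counts as a hit.

B: How far has each bond come?

A: In bond order, C3-O8 stands at 72% of its change in bond order, and C6-H6 stands at 48% of its change in bond order. For the new bond, C3-H6 stands at 36% of its change in bond order. Over all three, the three forming and breaking bonds have made 52% of their change in bond order on average.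

The answer: a barrier of 85.8 kcal/mol above the reactant at ωB97X-D3/def2-TZVP; a central transition state.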